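How high is the barrier of this step, and how long is the forming bond at its transition state?

Let us begin with what the forecaster could see, and what it could not. It had the structures and the bonds that change, and it had none of the calculated numbers. Here is the reaction it looked at: `c1cccc(c1)[C@H](CCC)NC(=O)/C(C#N)=C/c1[c:9]([N+]([O-])=O)[cH:1][cH:7]cc1Cl.[CH3:5]>>C(=C(/C#N)C(=O)N[C@@H](CCC)c1ccccc1)/C1[C:9]([C@H:1]([CH3:5])[CH:7]=CC=1Cl)[N+](=O)[O-]`. What happens here is an attack of a small carbon radical at a ring carbon of a six-membered aromatic ring. Read the drawing with care. C5 is the carbon of the methyl radical. C1 is a ring carbon bearing hydrogen, and it sits between C7 and C9. C9 carries the nitro group. C1-C5 is the bond that forms, and in the product C1 bears the methyl group.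

Now follow the forecaster's reasoning. It expected the ring to become a cyclohexadienyl radical, with C1 turning tetrahedral. It expected the unpaired electron to spread over C9, C7 and the carbon bearing chlorine. The forecaster reasoned from addition to plain benzene as a baseline, and it expected several features to bring the barrier below that. The nitro group on spin-bearing C9 should stabilise the developing radical strongly. The forecaster thought that the mildly nucleophilic methyl radical should also benefit from polar charge transfer into an electron-poor ring. Chlorine on another spin-bearing carbon should add a small further stabilisation. The forecaster judged the cost of approaching C1 to be small because that carbon carries only hydrogen. It concluded that the step should be clearly exothermic, and it expected an early transition state with a long forming bond. That bond should be slightly longer than for benzene.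

Now we can turn to the calculation. For the energies below, the scale is gas-phase electronic energy, from the separate molecules. OrbMol v2 (a neural network potential) supplied geometries and energies.

So how high is it? The step has a barrier of 5.1 kcal/mol. The blind forecast of 5.5 kcal/mol for the barrier came out 0.4 kcal/mol too high. The barrier rests on a single initial conformer.

Across the whole step, the calculation arrives at a -21.1 kcal/mol reaction energy between the separate, relaxed molecules of both sides.

Next, look at the ring around the attacked carbon. The reactant has a C1-C9 distance of 1.38 Å at the reactant end and a C7-C1 distance of 1.38 Å at the start of the path. The product has C1-C9 of length 1.49 Å at the path's product end, a C7-C1 distance of 1.49 Å at the path's product end and a C1-C5 distance of 1.55 Å at the path's product end. The saddle point between these two pictures has a C1-C9 distance of 1.40 Å in the transition state and a C7-C1 distance of 1.41 Å in the transition structure.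

That leaves your second question, the forming bond. The optimised transition state has a C1-C5 length of 2.26 Å in the transition state. The forecast of 2.31 Å for C1-C5 proved 0.05 Å too long. The potential aims to copy ωB97M-V with def2-TZVPD. The energy of the separated reactants was raised by four tenths of a kcal/mol, to match DFT on related steps.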